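The bonds to be made and broken stand between the named atoms of this reaction: `C[C:1]1=[C:5](c2cccc([N+](=O)[O-])c2)[CH2:3][CH:7]=[CH:9][CH2:8]1>>C[c:1]1[c:5](-c2cccc([N+](=O)[O-])c2)[cH:3][cH:7][cH:9][cH:8]1.[H][H]`. The step drawn here, read from left to right, is a loss of dihydrogen from a cyclohexa-1,4-diene to an arene. One bond is made, H3-H8, and two are broken, H3-C3 and C8-H8. Each hydrogen that leaves comes from one of the two methylene carbons of the reactant `C[C:1]1=[C:5](c2cccc([N+](=O)[O-])c2)[CH2:3][CH:7]=[CH:9][CH2:8]1`. These carbons, C3 and C8, are separated by two ring atoms on either side of the six-membered ring: C3 is joined to C5 and C7, and C8 is joined to C1 and C9. On one side lie C5 and C1, joined by a double bond; on the other lie C7 and C9, joined by the second double bond. C1 carries a methyl group. C5 carries a phenyl ring with a nitro group at its meta position, and none of the bonds of that ring or of the nitro group stands among those that change. C7 and C9 each carry one hydrogen. H3 and H8 leave as one molecule of dihydrogen, and C3 and C8 each keep their other hydrogen. C3-C5, C3-C7, C1-C8 and C8-C9 are single bonds in the reactant, and each gains double-bond character. C5-C1 and C9-C7, the drawn double bonds of the reactant, become ring bonds of the arene. The product beside dihydrogen is the biaryl `C[c:1]1[cH:8][cH:9][cH:7][cH:3][c:5]1-c1cccc([N+](=O)[O-])c1`: its new benzene ring has the methyl group on C1, the nitrophenyl group on C5, and one hydrogen each on C3, C7, C9 and C8. Counted from the reactant at its lowest located minimum: electronic energies, gas phase, geometries from B3LYP-D3(BJ)/def2-SVP throughout. Between B3LYP-D3(BJ)/def2-SVP and ωB97M-V/def2-TZVP this step's barrier moves by +4.0 kcal/mol: from 45.3 kcal/mol to 49.3 kcal/mol. Of its class 73 steps are computed alike: for them that move has a median of +3.6 kcal/mol, and eight of ten lie between +3.2 kcal/mol and +4.0 kcal/mol: this step lies at the upper edge of that span. In eight of ten or more of these steps the class's median, added to the barrier at B3LYP-D3(BJ)/def2-SVP, gave the barrier at ωB97M-V/def2-TZVP to within 0.4 kcal/mol: on a next step of the class computed alike allow for that much. For this step the sum is 48.9 kcal/mol and the barrier at ωB97M-V/def2-TZVP 49.3 kcal/mol: 0.4 kcal/mol apart, within the allowance.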